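`CC(=O)/[CH:4]=[N+:1](\C)[CH2-:8].C[Se][CH:2]=[CH2:7]`

The acetyl group sits on C4 of the ylide `CC(=O)/[CH:4]=[N+:1](\C)[CH2-:8]`, and a selenium atom carrying a methyl group sits on C2 of the alkene `C[Se][CH:2]=[CH2:7]`. The step as drawn is `CC(=O)/[CH:4]=[N+:1](\C)[CH2-:8].C[Se][CH:2]=[CH2:7]>>C[Se][C@@H:2]1[CH2:8][N:1](C)[C@H:4](C(C)=O)[CH2:7]1`. The step drawn here, read from left to right, is a 1,3-dipolar cycloaddition of an azomethine ylide to an alkene. In the ylide, C4 bears one hydrogen besides its acetyl group and is double-bonded to N1. N1 carries the positive formal charge and a methyl group. C8, the other end of the ylide, is a methylene carbon joined to N1, and it carries the negative formal charge. The chain C4, N1, C8 thus has a carbon at each end and nitrogen in the middle. In the alkene, C2 bears one hydrogen beside the selenium, and C7 is a methylene end with two hydrogens and no other group. Two bonds form: C4-C7 and C8-C2. Each joins an end of the ylide to an end of the alkene: the carbon with the acetyl group meets the methylene end of the alkene, and the methylene carbon of the ylide meets the carbon with the selenium. C7-C2 drops to a single bond. The saddle point of this step has the endo shape, with the carbonyl of the acetyl group s-cis to the reacting C4-N1 double bond. The product `C[Se][C@H:2]1[CH2:7][C@@H:4](C(C)=O)[N:1](C)[CH2:8]1` is a five-membered ring of four carbons and one nitrogen. In it N1 has three single bonds, to C4, C8 and its methyl group, and no formal charge remains on N1 or C8. C4 keeps the acetyl group, C2 keeps the selenium group, and each of these two carbons is now a stereocentre, drawn with a defined configuration. Both barriers are electronic energies in the gas phase, counted from the complex of the two partners, on geometries from B3LYP-D3(BJ)/def2-SVP. Counted from the separated molecules this step's barrier at B3LYP-D3(BJ)/def2-SVP is 0.0 kcal/mol: the two first bind to a complex 4.7 kcal/mol below them, and it is from that complex that the climb to the saddle point starts; so the barriers here count from it. Keep basis-set superposition in mind: with a double-zeta basis, partners that sit close use each other's basis functions, so the complex and the saddle point both come out a few kcal/mol too low relative to the separated molecules. This step's barrier reads 4.7 kcal/mol at B3LYP-D3(BJ)/def2-SVP and 6.5 kcal/mol at ωB97M-V/def2-TZVP, a move by +1.8 kcal/mol. The class's own record, 308 steps computed alike: a median move of +1.5 kcal/mol, eight of ten from +0.4 kcal/mol to +2.5 kcal/mol: this step lies inside that span. In eight of ten or more of these steps the class's median, added to the barrier at B3LYP-D3(BJ)/def2-SVP, gave the barrier at ωB97M-V/def2-TZVP to within 1.1 kcal/mol: on a next step of the class computed alike allow for that much. For this step the sum is 6.2 kcal/mol and the barrier at ωB97M-V/def2-TZVP 6.5 kcal/mol: 0.3 kcal/mol apart, within the allowance; taken as it is, the barrier at B3LYP-D3(BJ)/def2-SVP misses that at ωB97M-V/def2-TZVP by 1.8 kcal/mol; this step is one of the 308 steps counted.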